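`COC(=O)[N-:7][N+:8](C)=[CH2:1].C[CH:9]=[CH2:3]`

What does swapping one hydrogen of the methyl group on C9 for a cyano group do to this cycloaddition?

Write the two reactions out. Methyl member: `COC(=O)[N-:7][N+:8](C)=[CH2:1].C[CH:9]=[CH2:3]>>COC(=O)[N:7]1[N:8](C)[CH2:1][CH2:3][C@H:9]1C`. Cyanomethyl member: `COC(=O)[N-:7][N+:8](C)=[CH2:1].N#CC[CH:9]=[CH2:3]>>COC(=O)[N:7]1[N:8](C)[CH2:1][CH2:3][C@@H:9]1CC#N`. Both start from `[CH2:1]=[N+:8](C)[N-:7]C(=O)OC`. In it C1 is a methylene end double-bonded to N8, N8 has the formal plus charge and a methyl group, and N7 has the formal minus charge and the methoxycarbonyl group. The alkene is `[CH2:3]=[CH:9]C` in one member and `[CH2:3]=[CH:9]CC#N` in the other. C3 is its bare methylene end, and C9 carries the varied group.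

Two bonds form, C1-C3 and N7-C9. C1-N8 and C3-C9 each drop to a single bond. The product of the methyl member, `COC(=O)N1[C@H](C)CCN1C`, is a five-membered ring with its two nitrogens adjacent.

Now place the change. The varied group hangs directly on C9, an atom that gains a bond. The cyano group itself stands one methylene out from C9. Nothing is altered at C1, C3 or N7.

Open questions for myself. Does the barrier move, and which way? Does N7-C9, the bond at the carbon carrying the group, respond? What about C1-C3, at the other end of the alkene? Where does the step end up?

Energies first. Barriers are counted from the separated molecules; unless something else is named they are given in electronic energy, in the gas phase, at ωB97M-V/def2-TZVP//B3LYP-D3(BJ)/def2-SVP. Going from the methyl member to the cyanomethyl member lowers the barrier in electronic energy above the separated molecules at ωB97M-V/def2-TZVP//B3LYP-D3(BJ)/def2-SVP in the gas phase by 1.4 kcal/mol, from 6.5 kcal/mol to 5.1 kcal/mol.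

On to the saddle points, each of them endo in the calculation. By bond order is meant the Wiberg bond order in the IAO basis, at B3LYP-D3(BJ)/def2-SVP. Start from the two forming bonds as the optimised structures have them. The methyl member shows C1-C3 at 2.24 Å and N7-C9 at 2.33 Å at the transition state of the methyl member. The cyanomethyl member shows C1-C3 at 2.25 Å and N7-C9 at 2.28 Å at the transition state of the cyanomethyl member.

The bond at the carbon carrying the group comes up for comparison now: N7-C9 at the transition state of the methyl member, 2.33 Å, is longer than that bond at the transition state of the cyanomethyl member, 2.28 Å. For the other bond and for the overall progress of the two, the two members are about the same in the C1-C3 distance, the mean share of their change in bond order that the two forming bonds have made and the synchronicity, all at the transition state. As for the place on the path, the transition state is early in both members.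

Now the far end of the step: the reaction energy in electronic energy between the separate, relaxed molecules of the two sides at ωB97M-V/def2-TZVP//B3LYP-D3(BJ)/def2-SVP in the gas phase for the cyanomethyl member, -56.6 kcal/mol, is lower than that for the methyl member, -52.6 kcal/mol.

One more look at the two barriers, from the method behind the geometries: the barrier in electronic energy above the separated molecules at B3LYP-D3(BJ)/def2-SVP in the gas phase for the cyanomethyl member, -2.0 kcal/mol, is lower than that for the methyl member, 0.7 kcal/mol.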